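Start with the drawing: `c1ccc([N-:6][N+:9]#[CH:5])cc1.c1coc(C[C:8]#[CH:3])n1>>c1ccc(-[n:6]2[n:9][cH:5][cH:3][c:8]2Cc2ncco2)cc1`. Partner A is `[CH:5]#[N+:9][N-:6]c1ccccc1`, which bears C5, N6 and N9, and partner B is `[CH:3]#[C:8]Cc1ncco1`, which bears C3 and C8. Look at the reacting atoms of partner A. C5 carries a single hydrogen, N9 stands between C5 and N6, and N6 bears the phenyl ring. In partner B, C3 is the alkyne end with its hydrogen, and C8 carries a methylene group that leads to an oxazole ring. As drawn, from left to right, this step is a 1,3-dipolar cycloaddition of a nitrile imine to an alkyne.

What has to happen? Two bonds form, C5-C3 and N6-C8, and the atoms C5, N9, N6, C8 and C3 close into a ring. The methylene group ends up on the carbon next to the nitrogen with the phenyl ring. Two questions are open. How far has each new bond come at the saddle point? And is there an intermediate between the two ends, or does one event carry the whole change?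

Take the geometry. The optimised saddle point has 2.24 Å for C5-C3 and 2.63 Å for N6-C8 at the transition state. Compare a C5-C3 distance of 1.42 Å at the product end of the path and an N6-C8 distance of 1.38 Å.

Now the bonding. By bond order is meant the Wiberg bond order in the IAO basis, by charge the IAO charge, at B3LYP-D3(BJ)/def2-SVP. C5-C3 has made 19% of its change in bond order at the transition state, and N6-C8 has made 11% of its change in bond order. On average the two forming bonds stand at 15% of their change in bond order, and this is an early transition state. What of the multiple bonds of the two partners? The saddle point shows a bond order of 2.64 for C3-C8 at the transition state and a bond order of 2.11 for C5-N9. As for the sequence, along the path C5-C3 changes before N6-C8, and the path runs in one stage.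

How high is the climb? For the energies, the level is ωB97M-V/def2-TZVP//B3LYP-D3(BJ)/def2-SVP in the gas phase, the energies are given in free energy (harmonic, 1 atm) and a barrier is counted from the complex of the two partners, unless something else is named. The calculation gives a 14.7 kcal/mol barrier at ωB97M-V/def2-TZVP//B3LYP-D3(BJ)/def2-SVP in the gas phase, in free energy (harmonic, 1 atm), above the complex of the two partners.

What does it cost to bend each partner into shape? The electronic distortion energy of partner B at B3LYP-D3(BJ)/def2-SVP in the gas phase, 5.9 kcal/mol, is smaller than that of partner A, 9.3 kcal/mol. Against that stands an electronic interaction energy of -13.5 kcal/mol between the two distorted partners at the transition state at B3LYP-D3(BJ)/def2-SVP in the gas phase.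

Which direction of electron flow has the narrower orbital gap? The gap from the HOMO of partner B to the LUMO of partner A at B3LYP-D3(BJ)/def2-SVP, 5.4 eV, is smaller than the gap from the HOMO of partner A to the LUMO of partner B at B3LYP-D3(BJ)/def2-SVP, 5.7 eV.

Where does the step end? The calculation puts it at a -95.8 kcal/mol reaction energy at ωB97M-V/def2-TZVP//B3LYP-D3(BJ)/def2-SVP in the gas phase, in free energy (harmonic, 1 atm), between the minima at the two ends of the path.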